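The structure is `s1c(NC(C2CC2)=O)nc[c:4]1[C:6]([NH:3][c:1]1c(cc(cc1C)C)C)=[O:5]`. The walk begins at the cyclopropane ring, whose attached carbonyl group leads to an amide nitrogen. That nitrogen sits on a thiazole ring, at the carbon between the ring sulfur and the ring nitrogen. Across the sulfur lies C4, the ring carbon that carries the carbonyl carbon C6. C6 holds O5 and N3, and N3 bears H3 and C1. C1 belongs to a benzene ring with a methyl group on each ortho carbon and another at the para carbon. No bond forms or breaks: this is a turn about the bond from carbon to nitrogen of an N-aryl amide. The moving part is C6-N3, with O5 and the thiazole ring on its carbon end, and H3 and the methylated benzene ring on its nitrogen end. The neural network potential OrbMol v2 supplied coordinates and energies. The drawing gives the connections alone and leaves several questions open. Which neighbour of N3 lies on the side of O5 at each end of the motion? Does C6-N3 stretch on the way up? Do the bonds from C6 to its other neighbours respond? Does N3 keep its neighbours in one plane, or does it fold? Does the methylated ring stay still? How tall is the barrier, and do the two ends differ in energy? The arrangement around the axis comes first. The side of O5 is held by H3 at the outset and by C1 at the finish. The dihedral angle O5-C6-N3-H3 runs from about 0° at the outset to 52° at the top and to about 165° at the finish. The torsion O5-C6-N3-C1 passes from about 180° through -73° at the top to about 5°. At the top H3 and C1 straddle the carbonyl plane and lean toward O5. The bond lengths follow. At the outset C6-N3 is 1.36 Å, at the top 1.44 Å, at the finish 1.37 Å. At the outset C6-C4 is 1.49 Å, at the top 1.46 Å, at the finish 1.48 Å. At the outset C6-O5 is 1.22 Å, at the top 1.21 Å, at the finish 1.22 Å. Attention then passes to the nitrogen. The total of the bond angles around N3 is 360° at the outset, about 340° at the top and 358° at the finish. OrbMol v2 was built to copy ωB97M-V/def2-TZVPD. The methylated ring takes part as well. A turn about C1-N3 comes with the motion. The energies complete the walk. Gas-phase electronic energy is meant, measured from the first minimum. The path passes over a saddle point 15.5 kcal/mol above the start. The path began from a single initial conformer. The same top gives a barrier of 14.4 kcal/mol for the way back. The end lies 1.1 kcal/mol above the start. Just one of the two ways over the top was calculated.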